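In `O=[C:7]1[O:2][C@@H:8]2[CH:6]=[CH:3][C@@:4]1(F)[C:5](CO)=[CH:1]2>>O=[C:7]=[O:2].OC[c:5]1[c:4](F)[cH:3][cH:6][cH:8][cH:1]1` the bonds to break are C4-C7 and C8-O2, and no bond has to be made between atoms that start apart. The step drawn here, read from left to right, is a retro-Diels-Alder loss of carbon dioxide from the bicyclic adduct of a 2-pyrone and an alkyne.

The reactant is a bicycle with C4 and C8 as its bridgeheads. Three bridges of two atoms each join them: C7 with O2, C3 with C6, and C5 with C1. C7 is a carbonyl carbon, and with O2 it forms the lactone link between the bridgeheads. C4 carries fluorine, C8 carries one hydrogen, and the neighbouring C5 carries a hydroxymethyl group. Two molecules stand on the product side. One is carbon dioxide, made up of C7, O2 and the carbonyl oxygen; O2-C7, a single bond in the reactant, rises to a double bond. The other is a fluorinated benzyl alcohol whose benzene ring runs C5, C4, C3, C6, C8, C1 in turn. In the reactant, C3-C6 and C5-C1 are drawn double, while C4-C3, C4-C5, C6-C8 and C8-C1 are drawn single. In the product, all six bonds of the benzene ring are drawn alike.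

The comparison is of electronic energies in the gas phase; each reaction energy is taken between the separate, relaxed molecules of the two sides; one set of geometries, optimised at B3LYP-D3(BJ)/def2-SVP, serves both levels. This step's reaction energy is -48.8 kcal/mol at M06-2X/def2-TZVP and -46.1 kcal/mol at ωB97M-V/def2-TZVP, a shift of +2.7 kcal/mol. Within the class, over 367 counted steps, shifts run from +2.4 kcal/mol to +3.2 kcal/mol in eight cases of ten, with a median of +2.7 kcal/mol; this step is among those counted and lies inside that span. Given a further step of the class, the estimate of the reaction energy at ωB97M-V/def2-TZVP is the value at M06-2X/def2-TZVP plus 2.7 kcal/mol, usually to within 0.5 kcal/mol (how far that span reaches from its median); the margin tells how well the one level can stand in for the other in this class, not how accurate either is. Worked on this step, -48.8 kcal/mol plus 2.7 kcal/mol makes -46.1 kcal/mol: the value at ωB97M-V/def2-TZVP, to the tenth.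

How often such an estimate holds was counted on some computed cases of the class; for further cases it may hold less often.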